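On seeing `Cl/[CH:5]=[CH:6]\[O:4][CH2:3][CH:9]=[CH2:2]` beside `Cl[C@@H:5]([CH2:2][CH:9]=[CH2:3])[CH:6]=[O:4]`, the forecaster thought of a sigmatropic shift of an allyl vinyl ether. The drawn structures give the bookkeeping. O4-C3 breaks and C5-C2 forms. The enol ether of the reactant ends as an aldehyde, and the allyl group ends on C5. The chlorine stands on C5, the carbon that becomes tetrahedral and stereogenic in the product. The atoms C5, C6, O4, C3, C9 and C2 make up the reacting array.

The forecaster reasoned that a halogen on the carbon of the new bond should leave the basic character of the step untouched. It reasoned that the chlorine would pull electron density away and would slightly stabilise whatever partial radical or carbanion-like character the vinyl terminus might carry at the saddle point. The barrier was therefore expected to lie close to that of the unsubstituted ether, perhaps a shade under it. The forecaster argued that the strong carbonyl bond of the product should pull the reaction toward the product side, and that this should keep the saddle point from coming late. The forecaster saw no substituent on the allyl side and expected no further bias from there. For the two distances, the forecaster assumed that the breaking bond would be further along than the forming one. It reasoned that the lone pairs on oxygen would delocalise into the developing carbonyl group, so the carbon-oxygen bond should already be clearly stretched. The new carbon-carbon contact was expected to remain the longer of the two distances. The forecaster concluded that the saddle point would be balanced between the two ends of the path.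

The optimised saddle point is a chair in which the reacting atoms form a ring of six, and it carries a single imaginary frequency of 409i cm-1. Within that mode, C5-C2 makes up 49% of the stretching of the two forming and breaking bonds in the imaginary mode, and O4-C3 makes up 51% of the stretching of the two forming and breaking bonds in the imaginary mode. The geometry can be taken bond by bond. For the new bond, the calculation finds a C5-C2 distance of 2.41 Å at the transition state, against a C5-C2 distance of 1.54 Å at the product end of the path. The blind forecast of 2.25 Å for C5-C2 at the transition state was 0.16 Å too short. The bond to oxygen starts from an O4-C3 distance of 1.43 Å at the reactant end of the path, and the saddle point shows an O4-C3 distance of 1.98 Å at the transition state. On this second distance, the forecast of 1.95 Å for O4-C3 was 0.03 Å too short, which counts as a hit.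

How far has each bond changed at that geometry? A convention is needed here: the bond orders are of Wiberg's kind, in the IAO basis and the charges are IAO charges, at B3LYP-D3(BJ)/def2-SVP. The analysis assigns a bond order of 0.28 for C5-C2 at the transition state and a bond order of 0.39 for O4-C3. Expressed as progress, C5-C2 has made 29% of its change in bond order, while O4-C3 has made 59% of its change in bond order. The four bonds of the ring that only change their order stand at a bond order of 1.44 for C6-O4, a bond order of 1.41 for C3-C9 and a bond order of 1.46 for C5-C6, with a bond order of 1.54 for C9-C2. On average the two forming and breaking bonds stand at 44% of their change in bond order. Regarding the place of the saddle point on the path, the blind forecast that the transition state would be central holds: the saddle point is central. In addition, the path has a single stage.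

The energies remain, and they too need a convention: unless something else is named, an energy here is an electronic energy at ωB97M-V/def2-TZVP on geometries from B3LYP-D3(BJ)/def2-SVP in the gas phase, and a barrier is counted from the minimum at the reactant end of the path. Between the two minima the computed result is a -17.6 kcal/mol reaction energy in electronic energy between the minima at the two ends of the path at ωB97M-V/def2-TZVP//B3LYP-D3(BJ)/def2-SVP in the gas phase. The climb to the chair comes out as a 32.2 kcal/mol barrier in electronic energy above the minimum at the reactant end of the path at ωB97M-V/def2-TZVP//B3LYP-D3(BJ)/def2-SVP in the gas phase. The blind forecast of 29.0 kcal/mol for the barrier in electronic energy above the minimum at the reactant end of the path at ωB97M-V/def2-TZVP//B3LYP-D3(BJ)/def2-SVP in the gas phase was 3.2 kcal/mol too low.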